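`C[C:8]([CH:6]=[CH2:9])=[CH2:3].Fc1ccc(C[CH:7]=[O:4])cc1`

Look with me at the ring of six atoms at the transition state, C3, C8, C6, C9, C7 and O4, where the bonds change, and take it from the reaction as drawn: `C[C:8]([CH:6]=[CH2:9])=[CH2:3].Fc1ccc(C[CH:7]=[O:4])cc1>>C[C:8]1=[CH:6][CH2:9][C@@H:7](Cc2ccc(F)cc2)[O:4][CH2:3]1`. The step drawn here, read from left to right, is a hetero-Diels-Alder reaction of a diene with a heterodienophile. What can you read off the structures before you have any energy at all? C9-C7 is a new bond, and C3-O4 is a new bond. C9-C6 drops to a single bond. C8-C3 drops to a single bond. C7-O4 drops to a single bond. C6-C8 rises to a double bond. The transition state of this step is exo.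

So how high is that saddle point? And when somebody says "the barrier", is there one number for it, or several? Let us fix our convention: unless the sentence names something else, read every energy as electronic energy at ωB97M-V/def2-TZVP on geometries from B3LYP-D3(BJ)/def2-SVP in the gas phase and every barrier as measured from the separated molecules.

Start with the bare electronic energy, where the calculation finds a 26.4 kcal/mol barrier at ωB97M-V/def2-TZVP//B3LYP-D3(BJ)/def2-SVP in the gas phase, in electronic energy, above the separated molecules. What comes next? Take zero-point energy into the count, and you arrive at a 28.2 kcal/mol barrier at ωB97M-V/def2-TZVP//B3LYP-D3(BJ)/def2-SVP in the gas phase, in electronic energy with zero-point energy, above the separated molecules. Now go on to enthalpy, which gives you a 27.4 kcal/mol barrier at ωB97M-V/def2-TZVP//B3LYP-D3(BJ)/def2-SVP in the gas phase, in enthalpy, above the separated molecules. And free energy? For this saddle point you get a 41.8 kcal/mol barrier at ωB97M-V/def2-TZVP//B3LYP-D3(BJ)/def2-SVP in the gas phase, in free energy (harmonic, 1 atm), above the separated molecules. Change the treatment of the low modes, and you have a 42.4 kcal/mol barrier at ωB97M-V/def2-TZVP//B3LYP-D3(BJ)/def2-SVP in the gas phase, in free energy (low modes after Grimme, 1 atm), above the separated molecules.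

One choice remains for you to make, the standard state. A standard state fixes the concentration at which every species is taken when its free energy is counted, and for dissolved molecules that reference is a fixed molarity, where a gas calculation starts from a fixed pressure. With that choice, the harmonic treatment brings you to a 39.9 kcal/mol barrier at ωB97M-V/def2-TZVP//B3LYP-D3(BJ)/def2-SVP in the gas phase, in free energy (harmonic, 1 M), above the separated molecules. The other treatment of the low modes brings you to a 40.5 kcal/mol barrier at ωB97M-V/def2-TZVP//B3LYP-D3(BJ)/def2-SVP in the gas phase, in free energy (low modes after Grimme, 1 M), above the separated molecules.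

Where does the step lead, once the ring has closed? The step has a reaction energy of -25.4 kcal/mol at B3LYP-D3(BJ)/def2-SVP in the gas phase, in electronic energy, between the minima at the two ends of the path. It also has a reaction energy of -27.1 kcal/mol at ωB97M-V/def2-TZVP//B3LYP-D3(BJ)/def2-SVP in the gas phase, in electronic energy, between the minima at the two ends of the path.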